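The case opens at the reactant end of the path, with every bond of the two partners as drawn on the left of this scheme: `C[c:9]1[n:2][n:3][cH:4][n:10][n:8]1.O=[N+]([O-])/[CH:6]=[CH:1]/C1CC1>>C[C@@:9]12[N:2]=[N:3][C@@H:4]([N:10]=[N:8]1)[C@H:1](C1CC1)[C@H:6]2[N+](=O)[O-]`. As drawn, from left to right, this step is a Diels-Alder reaction of an azine with an alkene. The azine `C[c:9]1[n:2][n:3][cH:4][n:10][n:8]1` is a six-membered ring of four nitrogen atoms and two carbon atoms. C9 carries the methyl group and C4 a hydrogen, and the two are separated in the ring by N2 and N3 on one side and by N8 and N10 on the other. The alkene `O=[N+]([O-])/[CH:6]=[CH:1]/C1CC1` has its double bond between C6 and C1; the nitro group stands on C6 and the cyclopropyl group on C1, and each of these carbons bears one hydrogen.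

Two bonds form, C9-C6 and C4-C1, so the ring carbon with the methyl group becomes joined to the alkene carbon with the nitro group, and the ring carbon with the hydrogen to the alkene carbon with the cyclopropyl group. As drawn, C6-C1 drops to a single bond. N2-N3 and N8-N10 each rise to a double bond. C9-N2, C9-N8, N3-C4 and N10-C4 each drop to a single bond. In the product, C9 and C4 are linked through N2-N3, through N8-N10 and through C6-C1.

For everything that comes, energies are given in electronic energy at B3LYP-D3(BJ)/def2-SVP in the gas phase, unless something else is named, and a barrier is counted from the complex of the two partners. For the bonds, by bond order is meant the Wiberg bond order in the IAO basis. The atoms to look at are C9 and C6, and C4 and C1: 26% into the stretch of the path in which the bonds change, the electronic energy at B3LYP-D3(BJ)/def2-SVP in the gas phase stands at 15.4 kcal/mol above the complex of the two partners; C9-C6 is 2.44 Å long (bond order 0.12), C4-C1 is 2.39 Å long (0.12). The path has a single stage.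

Where does the transition state lie? The transition state is reached at 56% of the stretch of the path in which the bonds change. How far have the bond changes come there? Judged by how far the bond changes have come at the transition state, 43% on average (under 40% early, over 60% late), the transition state is central; the per cent of the stretch says where it lies on the way, which is another measure. How high is the barrier? The calculation gives a barrier of 22.0 kcal/mol above the complex of the two partners, in electronic energy at B3LYP-D3(BJ)/def2-SVP in the gas phase. Beside it stands a barrier of 23.3 kcal/mol above the complex of the two partners, in electronic energy at ωB97M-V/def2-TZVP//B3LYP-D3(BJ)/def2-SVP in the gas phase.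

What do C9-C6 and C4-C1 look like at the transition state? 56% into the stretch of the path in which the bonds change, the electronic energy at B3LYP-D3(BJ)/def2-SVP in the gas phase stands at 22.0 kcal/mol above the complex of the two partners; C9-C6 is 2.14 Å long (bond order 0.38), C4-C1 is 2.08 Å long (0.41). At 56% of that stretch the path is not yet at its end: the energy there lies 30.4 kcal/mol above the minimum at the product end of the path. The path as a whole has a -8.4 kcal/mol reaction energy between the minima at the two ends of the path, in electronic energy at B3LYP-D3(BJ)/def2-SVP in the gas phase. B3LYP-D3(BJ)/def2-SVP puts this step's reaction energy too high: on the same geometries ωB97M-V/def2-TZVP gives -15.2 kcal/mol.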